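The forecaster had the drawn structures, the list of bonds that change, and the level and medium of the calculation. It had no energy, no length and no bond order. The reactant is `C=C(C)NNN`, with labels `C=[C:9]([NH:1][NH:2]N)[CH3:6]`. C9 is the substituted carbon of a carbon-carbon double bond. It bears the methyl carbon C6 and the nitrogen N1. N1 is bonded to N2, and N2 bears H2 and a terminal amino group.

What has to happen? The products are methane, `[CH4:6]`, and the fragment `C=[C-:9]/[NH+:1]=[N:2]/N`. C6-C9 breaks, N2-H2 breaks, and C6-H2 forms. In the drawing N1-N2 rises to a double bond, C9 ends with a formal negative charge and N1 with a formal positive one. The reacting atoms C6, C9, N1, N2 and H2 form a ring of five atoms at the transition state.

How high did the forecaster place the barrier? The forecaster reasoned that a charge-separated product without a surrounding medium would be high in energy. It reasoned, mistakenly, that nothing would be won back for the loss of a strong carbon-carbon single bond; in fact the step forms a strong C6-H2 bond and an N1-N2 π bond. The forecaster thought that the amino group at the end of the chain could help the positive nitrogen somewhat, but that this help would leave the step difficult. A very high barrier was expected.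

What did it expect of the geometry? The forecaster argued, mistakenly, that the departing methyl carbon would be a poor acceptor for the hydrogen, since nothing would stabilise negative character on it; in fact a lack of such stabilisation makes a carbanion a stronger base. On the forecaster's premise, the methyl group should have to come nearly free of C9 before it could take H2. The forecaster pictured C6-C9 as stretched until essentially broken, and it pictured H2 as already travelling from N2 toward C6. A late transition state that looks like the products was expected.

Now the calculation, starting with the carbon-carbon bond. The optimised structures have C6-C9 at 1.51 Å at the reactant end of the path and C6-C9 at 2.28 Å at the transition state. On this distance, the forecast of 2.20 Å for C6-C9 came out 0.08 Å too short, which counts as a hit.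

Where is the hydrogen? The bond to nitrogen starts with N2-H2 at 1.02 Å at the reactant end of the path, and the saddle point has N2-H2 at 1.34 Å at the transition state. The forecast of 1.40 Å for N2-H2 came out 0.06 Å too long, which counts as a hit. On the other side of the hydrogen stands C6-H2 at 1.34 Å, to be set against C6-H2 at 1.10 Å at the product end of the path.

How is charge spread over the departing methyl carbon? A convention comes with this question: by bond order is meant the Wiberg bond order in the IAO basis, by charge the IAO charge, at B3LYP-D3(BJ)/def2-SVP. The methyl carbon carries a charge of -0.39 e on C6 at the reactant end of the path and a charge of -0.56 e on C6 at the transition state.

How high is the climb? For the energies, what follows is electronic energy at ωB97M-V/def2-TZVP on geometries from B3LYP-D3(BJ)/def2-SVP in the gas phase wherever nothing else is named, with each barrier counted from the minimum at the reactant end of the path. The two minima are separated by a 58.5 kcal/mol reaction energy in electronic energy between the minima at the two ends of the path at ωB97M-V/def2-TZVP//B3LYP-D3(BJ)/def2-SVP in the gas phase. The saddle point stands at a 94.0 kcal/mol barrier in electronic energy above the minimum at the reactant end of the path at ωB97M-V/def2-TZVP//B3LYP-D3(BJ)/def2-SVP in the gas phase. Set against that number, the blind forecast of 70.0 kcal/mol for the barrier in electronic energy above the minimum at the reactant end of the path at ωB97M-V/def2-TZVP//B3LYP-D3(BJ)/def2-SVP in the gas phase came out 24.0 kcal/mol too low.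

How far have the bonds come at the top? In the computed bond orders, C6-C9 stands at 68% of its change in bond order at the transition state, N2-H2 stands at 54% of its change in bond order, and C6-H2 stands at 52% of its change in bond order. For the hydrogen transfer, at the transition state, N2-H2 and C6-H2 are about equally far along. Over the whole set, the three forming and breaking bonds have made 58% of their change in bond order on average at the transition state. The structure also has a synchronicity of 0.92 at the transition state, and the path runs in one stage. As to where the saddle point lies along the path, the blind forecast that the transition state would be late does not hold: this is a central transition state.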